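`C1CC([c:1]2[n:8][n:9][cH:11][n:7][n:5]2)C1.[CH:3]#[CH:10]`

Notes to self on this step, reading from the drawing. One partner is a six-membered ring of four nitrogens and two carbons. C1 carries the cyclobutyl group and C11 carries a hydrogen. N5 and N8 sit next to C1, while N7 and N9 sit next to C11. The other partner is acetylene, with a hydrogen on each of C3 and C10.

As drawn: `C1CC([c:1]2[n:8][n:9][cH:11][n:7][n:5]2)C1.[CH:3]#[CH:10]>>C1CC([C@:1]23[N:8]=[N:9][C@H:11]([N:7]=[N:5]2)[CH:3]=[CH:10]3)C1`

As drawn, from left to right, this step is a Diels-Alder reaction of an azine with an alkyne.

Two bonds form, C11-C3 and C1-C10. C3 ends up on C11 and C10 on C1, so the two acetylene carbons bridge the ring. N7-N5 and N9-N8 each rise to a double bond. C11-N7, C11-N9, N5-C1 and N8-C1 each drop to a single bond. C3-C10 is drawn triple on the left and double on the right.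

The forecaster expected a moderate barrier, since acetylene would be a stiff partner and the ring would lack strongly withdrawing substituents. It expected the linear alkyne to pay a little extra for bending as well. The forecaster reasoned that C11 would be the more exposed and more electrophilic end. The cyclobutyl group on C1 should get in the way of C10. The forecaster concluded that C11-C3 would form before C1-C10. The forecaster judged that a moderate barrier and a strongly exothermic reaction would place the transition state centrally. It reasoned that both bonds would develop continuously through a single transition state, so the path should run in one stage.

Note for later: the level is B3LYP-D3(BJ)/def2-SVP in the gas phase, the energies are given in electronic energy and a barrier is counted from the complex of the two partners, unless something else is named. For the bonds, bond orders are Wiberg bond orders in the IAO basis and charges are IAO charges.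

Start with the distances in C11-C3 and C1-C10. 1% into the stretch of the path in which the bonds change, the electronic energy at B3LYP-D3(BJ)/def2-SVP in the gas phase stands at 8.3 kcal/mol above the complex of the two partners; C11-C3 is 2.63 Å long (bond order 0.05), C1-C10 is 2.61 Å long (0.05).

Where does the transition state lie? The transition state lies at 43% of the stretch of the path in which the bonds change.

Now the position of the saddle point in terms of the bonds. The blind forecast that the transition state would be central does not hold: early or late is judged here by the bond orders: on average the two forming bonds have come 31% of their way at the transition state (early under 40%, late over 60%), which makes it early; the place on the way, in per cent of the stretch, is a second measure.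

How high is that saddle point? The climb comes out as a 21.1 kcal/mol barrier above the complex of the two partners, in electronic energy at ωB97M-V/def2-TZVP//B3LYP-D3(BJ)/def2-SVP in the gas phase. Beside it stands an 18.6 kcal/mol barrier above the complex of the two partners, in electronic energy at B3LYP-D3(BJ)/def2-SVP in the gas phase. The blind forecast of 20.0 kcal/mol for the barrier in electronic energy above the complex of the two partners at B3LYP-D3(BJ)/def2-SVP in the gas phase proved 1.4 kcal/mol too high, which counts as a hit.

And the sequence of C11-C3 and C1-C10? C11-C3 reaches half of its change at 55% of the stretch of the path in which the bonds change, and C1-C10 reaches half of its change at 57% of that stretch. At the transition state, C11-C3 and C1-C10 are about equally far along. The blind forecast that C11-C3 would change before C1-C10 along the path stays open: the calculation does not settle it.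

On the shape of the path, the forecast that the path would run in one stage holds: along the path the bonds change in one stage.

Now C11-C3 and C1-C10 once more. 100% into the stretch of the path in which the bonds change, the electronic energy at B3LYP-D3(BJ)/def2-SVP in the gas phase stands at 32.5 kcal/mol below the complex of the two partners; C11-C3 is 1.53 Å long (bond order 1.00), C1-C10 is 1.57 Å long (0.97).

At 100% of that stretch the path is not yet at its end: the energy there lies 3.9 kcal/mol above the minimum at the product end of the path. The calculation gives a -36.4 kcal/mol reaction energy between the minima at the two ends of the path, in electronic energy at B3LYP-D3(BJ)/def2-SVP in the gas phase.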